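Look at `C/[CH:5]=[CH:7]\[CH2:9][SiH3:8]>>C[C@@H:5]([CH:7]=[CH2:9])[SiH3:8]` and name the bonds to be made and broken: Si8-C5 forms and Si8-C9 breaks. As drawn, from left to right, this step is a 1,3-silyl shift of an allylsilane. C7-C5 drops to a single bond, and C9-C7 rises to a double bond. The silyl group sits on C9 in the reactant and on C5 in the product, and C5 is the carbon that carries the methyl group.

So what do you quote when someone asks you for the barrier of this step? How high is it, and does the number stay put when you change the kind of energy, the method or the surroundings? Start by fixing the convention: unless something else is named, an energy here is an electronic energy at ωB97M-V/def2-TZVP on geometries from B3LYP-D3(BJ)/def2-SVP in the gas phase, and a barrier is counted from the reactant at its lowest located minimum. For this saddle point, the calculation arrives at a 49.9 kcal/mol barrier in electronic energy above the reactant at its lowest located minimum at ωB97M-V/def2-TZVP//B3LYP-D3(BJ)/def2-SVP in the gas phase.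

Now walk through the kinds of energy, one at a time. Zero-point energy is the vibrational energy that a molecule keeps even in its lowest state. With it included, you have a 48.7 kcal/mol barrier in electronic energy with zero-point energy above the reactant at its lowest located minimum at ωB97M-V/def2-TZVP//B3LYP-D3(BJ)/def2-SVP in the gas phase. What about enthalpy? There you get a 48.3 kcal/mol barrier in enthalpy above the reactant at its lowest located minimum at ωB97M-V/def2-TZVP//B3LYP-D3(BJ)/def2-SVP in the gas phase. Turn to free energy, and the harmonic treatment comes to a 49.9 kcal/mol barrier in free energy (harmonic, 1 atm) above the reactant at its lowest located minimum at ωB97M-V/def2-TZVP//B3LYP-D3(BJ)/def2-SVP in the gas phase. Change the treatment of the low modes and you arrive at a 49.5 kcal/mol barrier in free energy (low modes after Grimme, 1 atm) above the reactant at its lowest located minimum at ωB97M-V/def2-TZVP//B3LYP-D3(BJ)/def2-SVP in the gas phase. And the standard state? Moved to the other one, the harmonic treatment stands at a 49.9 kcal/mol barrier in free energy (harmonic, 1 M) above the reactant at its lowest located minimum at ωB97M-V/def2-TZVP//B3LYP-D3(BJ)/def2-SVP in the gas phase. The low-mode treatment at that standard state stands at a 49.5 kcal/mol barrier in free energy (low modes after Grimme, 1 M) above the reactant at its lowest located minimum at ωB97M-V/def2-TZVP//B3LYP-D3(BJ)/def2-SVP in the gas phase.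

That covers the kinds of energy. Now keep the geometries and change the method. On the geometries optimised at B3LYP-D3(BJ)/def2-SVP, the saddle point's and those of the minima on both sides, the barrier in electronic energy above the reactant at its lowest located minimum in the gas phase comes to 51.8 kcal/mol at B3LYP-D3(BJ)/def2-SVP, 49.2 kcal/mol at PBE0-D3(BJ)/def2-SVP, 52.6 kcal/mol at ωB97X-D/6-311+G(d,p) and 49.9 kcal/mol at ωB97M-V/def2-TZVP. What does each shift come to, measured from the geometry's own method? Going from B3LYP-D3(BJ)/def2-SVP to PBE0-D3(BJ)/def2-SVP//B3LYP-D3(BJ)/def2-SVP, in electronic energy in the gas phase, lowers the barrier, counted from the reactant at its lowest located minimum, by 2.5 kcal/mol. Going from B3LYP-D3(BJ)/def2-SVP to ωB97X-D/6-311+G(d,p)//B3LYP-D3(BJ)/def2-SVP, in electronic energy in the gas phase, moves the barrier, counted from the reactant at its lowest located minimum, by 0.8 kcal/mol, which counts as about the same.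

Last come the solvent models. Going from the gas phase to a conductor-like polarizable continuum model of acetonitrile at B3LYP-D3(BJ)/def2-SVP, in electronic energy, moves the barrier, counted from the reactant at its lowest located minimum, by 0.5 kcal/mol, which counts as about the same. Switch the model and you find that going from the gas phase to the SMD (solvation model based on density) continuum model of acetonitrile at B3LYP-D3(BJ)/def2-SVP, in electronic energy, moves the barrier, counted from the reactant at its lowest located minimum, by 0.2 kcal/mol, which counts as about the same. Switch the solvent and you find that going from the gas phase to a conductor-like polarizable continuum model of toluene at B3LYP-D3(BJ)/def2-SVP, in electronic energy, moves the barrier, counted from the reactant at its lowest located minimum, by 0.3 kcal/mol, which counts as about the same. Switch the model once again and you find that going from the gas phase to the SMD (solvation model based on density) continuum model of toluene at B3LYP-D3(BJ)/def2-SVP, in electronic energy, moves the barrier, counted from the reactant at its lowest located minimum, by 0.2 kcal/mol, which counts as about the same.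

Where does the step lead? The path shows a reaction energy in electronic energy between the minima at the two ends of the path at B3LYP-D3(BJ)/def2-SVP in the gas phase that comes to 3.1 kcal/mol. The calculation also gives a reaction energy in electronic energy between the minima at the two ends of the path at ωB97M-V/def2-TZVP//B3LYP-D3(BJ)/def2-SVP in the gas phase that comes to 2.5 kcal/mol.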